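`CC(C)O[C@H:3]([CH:2]=[CH2:5])[O:8][C:1](C(F)(F)F)=[NH:6]`

Notes to self on this one. C3 carries the isopropoxy group and the imidate oxygen O8, and it is bonded to C2 of the vinyl group, whose end is the methylene carbon C5. On the other side of O8 sits C1, which bears the trifluoromethyl group and is double-bonded to the nitrogen N6.

As drawn: `CC(C)O[C@H:3]([CH:2]=[CH2:5])[O:8][C:1](C(F)(F)F)=[NH:6]>>CC(C)O/[CH:3]=[CH:2]/[CH2:5][NH:6][C:1](C(F)(F)F)=[O:8]`.

As drawn, from left to right, this step is a [3,3]-sigmatropic rearrangement of an allylic imidate to an amide (the Overman type).

N6-C5 forms and O8-C3 breaks. In the same step, C1-O8 rises to a double bond, N6-C1 drops to a single bond, C3-C2 rises to a double bond and C2-C5 drops to a single bond. That puts six atoms in play: N6, C1, O8, C3, C2 and C5.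

The forecaster reasoned that the shift should run through a single cyclic transition state in one stage. The forecaster argued that the isopropoxy group on C3 should stabilize positive charge building there during the stretch of O8-C3. It concluded that O8-C3 would change before N6-C5. The forecaster thought the trifluoromethyl group on C1 would make N6 less nucleophilic, and that would also delay the forming bond. The forecaster reasoned that an amide carbonyl replacing an imidate should release a lot of energy and pull the transition state forward. It judged that the lead of the breaking bond would pull the other way, so the transition state should be central. The forecaster expected the trifluoromethyl group to lower the barrier as well by stabilizing the emerging amide fragment. It guessed a number for the barrier of this imidate.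

Now the path. Here the level is B3LYP-D3(BJ)/def2-SVP in the gas phase, energies are told in electronic energy and a barrier is measured from the minimum at the reactant end of the path, save where something else is named. The path computed for this step runs through the chair saddle point. Bond orders are Wiberg bond orders in the IAO basis and charges are IAO charges.

Watch N6-C5 and O8-C3 here: 25% of the way along the stretch of the path in which the bonds change, the electronic energy at B3LYP-D3(BJ)/def2-SVP in the gas phase lies 20.5 kcal/mol above the minimum at the reactant end of the path; N6-C5 measures 2.63 Å (bond order 0.08), O8-C3 measures 1.93 Å (0.41).

Where does the transition state lie on that stretch? 42% of the stretch of the path in which the bonds change lies before the transition state.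

How far have the bonds changed by then? The blind forecast that the transition state would be central holds: the two forming and breaking bonds have made 46% of their change in bond order at the transition state, on average: by that measure (under 40% early, over 60% late) it is central; where it lies on the way, in per cent of the stretch, is another measure. At the transition state, N6-C5 is less advanced than O8-C3.

How high is that point? The calculation gives a barrier of 27.4 kcal/mol in electronic energy above the minimum at the reactant end of the path at ωB97M-V/def2-TZVP//B3LYP-D3(BJ)/def2-SVP in the gas phase. The path's own figure is a barrier of 22.3 kcal/mol in electronic energy above the minimum at the reactant end of the path at B3LYP-D3(BJ)/def2-SVP in the gas phase. The blind forecast of 24.0 kcal/mol for the barrier in electronic energy above the minimum at the reactant end of the path at B3LYP-D3(BJ)/def2-SVP in the gas phase was 1.7 kcal/mol too high, which counts as a hit.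

In which sequence do N6-C5 and O8-C3 change? The blind forecast that O8-C3 would change before N6-C5 along the path holds: along the path O8-C3 changes before N6-C5. O8-C3 reaches half of its change at 25% of the stretch of the path in which the bonds change, and N6-C5 reaches half of its change at 63% of that stretch.

The blind forecast that the path would run in one stage holds: along the path the bonds change in one stage.

Next stop, the same pair, N6-C5 and O8-C3: 76% of the way along the stretch of the path in which the bonds change, the electronic energy at B3LYP-D3(BJ)/def2-SVP in the gas phase lies 11.7 kcal/mol above the minimum at the reactant end of the path; N6-C5 measures 1.78 Å (bond order 0.72), O8-C3 measures 2.44 Å (0.05).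

From the point at 76% of that stretch the energy has 28.4 kcal/mol yet to fall to the minimum at the product end of the path. The whole path comes with a -16.7 kcal/mol reaction energy in electronic energy between the minima at the two ends of the path at B3LYP-D3(BJ)/def2-SVP in the gas phase.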